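Question: how high is the barrier of `Brc1ccc([NH2+:7][BH3-:6])cc1.C1CC1[CH:2]=[O:1]>>Brc1ccc([NH:7][BH2:6])cc1.C1CC1[CH2:2][OH:1]`, and what does that figure depend on?

The answer starts at the structures. N7 bears the para-bromophenyl ring, H7, a further hydrogen and B6, and it has a formal positive charge. B6 bears H6 and two further hydrogens, and it has a formal negative charge. C2 is the aldehyde carbon: it bears the cyclopropyl ring and a hydrogen, and it is double-bonded to O1. The step drawn here, read from left to right, is a transfer of two hydrogens from an amine borane to a carbonyl group. Across the arrow, H6-C2 and H7-O1 form, B6-H6 and H7-N7 break, and C2-O1 drops to a single bond.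

The forecaster reasoned that the bromine-bearing ring would make H7 easier to hand over to O1. The forecaster reasoned that the same ring would leave B6-H6 somewhat less hydridic. It expected the cyclopropyl group to reduce the electrophilicity of C2 slightly. The forecaster expected both hydrogens to travel comfortably in a cyclic arrangement of the reacting atoms, and that should ease the barrier. For the whole step, the forecaster reasoned that trading the carbonyl double bond for new bonds to hydrogen should be clearly favorable. It expected new boron-nitrogen bonding to recover part of the cost of the bonds broken.

For the numbers, unless the sentence names something else, read every energy as electronic energy at ωB97M-V/def2-TZVP on geometries from B3LYP-D3(BJ)/def2-SVP in the gas phase and every barrier as measured from the separated molecules. The calculation places the saddle point at a barrier of 6.7 kcal/mol at ωB97M-V/def2-TZVP//B3LYP-D3(BJ)/def2-SVP in the gas phase, in electronic energy, above the separated molecules. The blind forecast of 22.0 kcal/mol for the barrier in electronic energy above the separated molecules at ωB97M-V/def2-TZVP//B3LYP-D3(BJ)/def2-SVP in the gas phase was 15.3 kcal/mol too high.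

The kind of energy comes next. Zero-point energy enters with a barrier of 5.7 kcal/mol at ωB97M-V/def2-TZVP//B3LYP-D3(BJ)/def2-SVP in the gas phase, in electronic energy with zero-point energy, above the separated molecules. Enthalpy gives a barrier of 5.0 kcal/mol at ωB97M-V/def2-TZVP//B3LYP-D3(BJ)/def2-SVP in the gas phase, in enthalpy, above the separated molecules. Free energy shows a barrier of 18.3 kcal/mol at ωB97M-V/def2-TZVP//B3LYP-D3(BJ)/def2-SVP in the gas phase, in free energy (harmonic, 1 atm), above the separated molecules. The treatment of low modes after Grimme gives each vibration an entropy between that of a harmonic oscillator and that of a free rotor, closer to the rotor the softer the vibration, while zero-point energy and enthalpy stay harmonic. That treatment yields a barrier of 19.4 kcal/mol at ωB97M-V/def2-TZVP//B3LYP-D3(BJ)/def2-SVP in the gas phase, in free energy (low modes after Grimme, 1 atm), above the separated molecules. The standard state is the remaining choice, with a barrier of 16.4 kcal/mol at ωB97M-V/def2-TZVP//B3LYP-D3(BJ)/def2-SVP in the gas phase, in free energy (harmonic, 1 M), above the separated molecules and a barrier of 17.5 kcal/mol at ωB97M-V/def2-TZVP//B3LYP-D3(BJ)/def2-SVP in the gas phase, in free energy (low modes after Grimme, 1 M), above the separated molecules.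

From where is the climb counted? Every figure so far starts at the separated molecules. The two partners also form a complex, and that complex is a second zero. Counted from there, the step has a barrier of 18.3 kcal/mol at ωB97M-V/def2-TZVP//B3LYP-D3(BJ)/def2-SVP in the gas phase, in electronic energy, above the complex of the two partners. The same zero in free energy carries a barrier of 18.0 kcal/mol at ωB97M-V/def2-TZVP//B3LYP-D3(BJ)/def2-SVP in the gas phase, in free energy (harmonic, 1 atm), above the complex of the two partners.

Where does the step lead? The two sides differ by a reaction energy of -23.8 kcal/mol at ωB97M-V/def2-TZVP//B3LYP-D3(BJ)/def2-SVP in the gas phase, in electronic energy, between the separate, relaxed molecules of the two sides. The blind forecast of -21.0 kcal/mol for the reaction energy in electronic energy between the separate, relaxed molecules of the two sides at ωB97M-V/def2-TZVP//B3LYP-D3(BJ)/def2-SVP in the gas phase was 2.8 kcal/mol too high. The path has a reaction energy of -17.4 kcal/mol at ωB97M-V/def2-TZVP//B3LYP-D3(BJ)/def2-SVP in the gas phase, in electronic energy, between the minima at the two ends of the path. The geometry method gives a reaction energy of -16.5 kcal/mol at B3LYP-D3(BJ)/def2-SVP in the gas phase, in electronic energy, between the minima at the two ends of the path.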